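`C[S@:5](=[O:7])[S:8][CH2:1]c1ccc(C(F)(F)F)cc1`

Question: in this step, which bonds change between which named atoms, and what barrier does the calculation find for it?

Answer: S5 bears a methyl group, a double bond to O7 and a single bond to S8, and it is drawn with a defined configuration. S8 links S5 to C1, a methylene carbon that holds H1, another hydrogen and a benzene ring; the trifluoromethyl group stands on that ring para to C1. The step as drawn is `C[S@:5](=[O:7])[S:8][CH2:1]c1ccc(C(F)(F)F)cc1>>C[S:5][OH:7].FC(F)(F)c1ccc([CH:1]=[S:8])cc1`. The step drawn here, read from left to right, is a syn elimination of a thiosulfinate over five centres, giving a thiocarbonyl compound and a sulfenic acid.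

One molecule enters, the thiosulfinate `C[S@:5](=[O:7])[S:8][CH2:1]c1ccc(C(F)(F)F)cc1`, and two leave. H1 passes from C1 to O7: the H1-C1 bond breaks and the H1-O7 bond forms. The S8-S5 bond breaks, and this cut separates the two product molecules. C1-S8 rises to a double bond, and S5-O7 drops to a single bond. At the saddle point the reacting atoms H1, C1, S8, S5 and O7 form a ring of five atoms. The sulfenic acid `C[S:5][OH:7]` has S5 bonded to the methyl carbon and to O7, and O7 carries the former H1. The thiocarbonyl compound `FC(F)(F)c1ccc([CH:1]=[S:8])cc1` has C1 bonded to S8, to its remaining hydrogen and to the benzene ring.

Every structure stays as optimised in the gas phase; a solvent model changes the energy alone; every barrier is taken from the reactant at its lowest located minimum; the level is B3LYP-D3(BJ)/def2-SVP throughout, and the kind of energy is electronic. This step has a barrier of 14.9 kcal/mol in the gas phase and one of 15.0 kcal/mol in a conductor-like polarizable continuum model of acetonitrile, and the shift is +0.1 kcal/mol. Looking at all 89 counted steps of this class, a median shift of +0.9 kcal/mol is found, and a span of +0.1 kcal/mol to +1.5 kcal/mol for eight of ten; this step, itself counted, lies at the lower edge of that span. For a further step that belongs to this class, the estimate of the barrier in the conductor-like model of acetonitrile is the value in the gas phase plus 0.9 kcal/mol, in most cases within 0.8 kcal/mol (so far does the span reach from its median); what the margin covers is the shift's spread among the counted steps, not a model's error; the margin of this class is larger than half of its median shift (0.8 kcal/mol against 0.9 kcal/mol): in eight of ten counted steps the barrier shifts the same way, by +0.1 kcal/mol at one end and +1.5 kcal/mol at the other. With this step's own numbers the rule reads 14.9 kcal/mol plus 0.9 kcal/mol, or 15.8 kcal/mol; the barrier computed in the conductor-like model of acetonitrile is 15.0 kcal/mol; the gap, 0.8 kcal/mol, lies inside the margin; the barrier in the gas phase, left as it is, lies 0.1 kcal/mol from the value computed in the conductor-like model of acetonitrile: nearer than the rule's estimate.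

How often such an estimate holds was counted on some computed cases of the class; for further cases it may hold less often.

Oxidised sulfur needs a larger basis than def2-SVP. With the geometries unchanged, a better level, ωB97M-V/def2-TZVP, gives this step a gas-phase barrier of 25.4 kcal/mol.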